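`CO[C:8]#[CH:7].N#CCO[BH:4]OCC#N`

Let us start with what is drawn on the board. C8 carries a methoxy group through its oxygen, C7 carries one hydrogen, and the two carbons are joined by a triple bond. B4 carries H4 and two oxygens, and each oxygen leads through a methylene group to a cyano group. The reaction as drawn is `CO[C:8]#[CH:7].N#CCO[BH:4]OCC#N>>CO/[CH:8]=[CH:7]/[B:4](OCC#N)OCC#N`. As drawn, from left to right, this step is a hydroboration of an alkyne by a free monomeric borane, boron and hydrogen adding to one side over four centres.

Reading across the arrow, C7-B4 forms, C8-H4 forms and B4-H4 breaks, while C7-C8 is drawn triple on the left and double on the right. The methoxy group ends up on the carbon that takes H4, and boron sits on the terminal carbon.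

So what do we mean when we say the barrier of this step? How high does the saddle point stand, and what becomes of that height as we pass from one kind of energy to the next? And where does the path finish?

Let us fix our terms: what follows is electronic energy at ωB97M-V/def2-TZVP on geometries from B3LYP-D3(BJ)/def2-SVP in the gas phase wherever nothing else is named, with each barrier counted from the separated molecules. The calculation gives the step a barrier of 12.9 kcal/mol in electronic energy above the separated molecules at ωB97M-V/def2-TZVP//B3LYP-D3(BJ)/def2-SVP in the gas phase.

Now we walk from kind to kind, and zero-point energy is the next stop. Going from electronic energy to electronic energy with zero-point energy at B3LYP-D3(BJ)/def2-SVP in the gas phase moves the barrier, counted from the separated molecules, by 0.3 kcal/mol, which counts as about the same. The saddle point then carries a barrier of 13.2 kcal/mol in electronic energy with zero-point energy above the separated molecules at ωB97M-V/def2-TZVP//B3LYP-D3(BJ)/def2-SVP in the gas phase.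

Enthalpy is our next stop. Going from electronic energy to enthalpy at B3LYP-D3(BJ)/def2-SVP in the gas phase moves the barrier, counted from the separated molecules, by 0.3 kcal/mol, which counts as about the same. On the board we write a barrier of 12.6 kcal/mol in enthalpy above the separated molecules at ωB97M-V/def2-TZVP//B3LYP-D3(BJ)/def2-SVP in the gas phase.

Free energy comes next, with the harmonic treatment of the vibrations to begin with. Going from electronic energy to free energy (harmonic, 1 atm) at B3LYP-D3(BJ)/def2-SVP in the gas phase raises the barrier, counted from the separated molecules, by 13.6 kcal/mol. We write down a barrier of 26.5 kcal/mol in free energy (harmonic, 1 atm) above the separated molecules at ωB97M-V/def2-TZVP//B3LYP-D3(BJ)/def2-SVP in the gas phase.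

We then swap the treatment of the low modes, and the board carries a barrier of 26.7 kcal/mol in free energy (low modes after Grimme, 1 atm) above the separated molecules at ωB97M-V/def2-TZVP//B3LYP-D3(BJ)/def2-SVP in the gas phase.

One choice remains, the standard state. The standard state of a free energy for dissolved species is the agreed concentration, with each species counted at a fixed molarity, to which that free energy refers.

With that choice, the harmonic treatment gives a barrier of 24.6 kcal/mol in free energy (harmonic, 1 M) above the separated molecules at ωB97M-V/def2-TZVP//B3LYP-D3(BJ)/def2-SVP in the gas phase. With the low modes treated after Grimme, we write a barrier of 24.8 kcal/mol in free energy (low modes after Grimme, 1 M) above the separated molecules at ωB97M-V/def2-TZVP//B3LYP-D3(BJ)/def2-SVP in the gas phase.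

Now to where the step leads. The path closes with a reaction energy in electronic energy between the minima at the two ends of the path at B3LYP-D3(BJ)/def2-SVP in the gas phase that comes to -55.4 kcal/mol. We also write a reaction energy in electronic energy between the minima at the two ends of the path at ωB97M-V/def2-TZVP//B3LYP-D3(BJ)/def2-SVP in the gas phase that comes to -54.3 kcal/mol.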